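Faced with the two sides of this step, a forecaster would look first at the two-atom bridge of the reactant and at the carbon dioxide on the product side. The step as drawn is `COC(=O)[C@:4]12C[C@H](C=O)[C@H:9]([CH:8]=[CH:2]1)[O:7][C:5]2=O>>COC(=O)[C:4]1=[CH:2][CH:8]=[CH:9][C@@H](C=O)C1.O=[C:5]=[O:7]`. The step drawn here, read from left to right, is a retro-Diels-Alder loss of carbon dioxide from the bicyclic adduct of a 2-pyrone and an alkene.

Reading the reactant atom by atom gives a six-membered carbocycle. C4 carries the ester group and is bonded to C2, to C5 and to a methylene carbon. The next ring carbon bears the formyl group and is bonded to C9. C2 and C8 share the ring double bond, and C8 is joined to C9. The bridge runs from C4 through C5, a carbonyl carbon, to O7 and on to C9, which closes a lactone ring of six atoms. Comparing the two sides, C4-C5 and C9-O7 break. C4-C2 rises to a double bond, and so does C8-C9, while C2-C8 drops to a single bond. O7-C5 rises to a double bond, and the atoms C5 and O7 leave with the carbonyl oxygen in carbon dioxide. The carbocycle remains as a cyclohexadiene that carries the ester group on C4 and the formyl group on the carbon bonded to C9.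

The forecaster pictured the bridge leaving while the ring relaxed into that cyclohexadiene. The forecaster assumed that the two bonds would break in one process. The forecaster thought the ester group on C4 should spread any partial radical or carbanion-like character that would gather there while C4-C5 stretched. It expected C4-C5 to be the longer of the two bonds at the transition state. For the height of the climb, the forecaster argued that loss of a bridge of this kind should need heating. It reasoned that the ester group on C4 would trim that estimate a little. The forecaster concluded that both bonds should be about equally far broken at the saddle point and that the ring should have begun its flattening without finishing it. A transition state of that kind would be central.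

The optimised geometries come next. Along the path they go from C4-C5 measuring 1.54 Å at the reactant end of the path to C4-C5 measuring 1.84 Å at the transition state. The forecast of 2.25 Å for C4-C5 was 0.41 Å too long. The second breaking bond goes from C9-O7 measuring 1.45 Å at the reactant end of the path to C9-O7 measuring 2.10 Å at the transition state. The forecast of 2.05 Å for C9-O7 was 0.05 Å too short, which counts as a hit.

Next is the height of the climb. Energies come with one convention: the setting, unless another is named: enthalpy, ωB97M-V/def2-TZVP//B3LYP-D3(BJ)/def2-SVP, the gas phase, with a barrier measured from the minimum at the reactant end of the path. With the saddle point and the minima on both sides kept as optimised at B3LYP-D3(BJ)/def2-SVP, the barrier in enthalpy above the minimum at the reactant end of the path in the gas phase comes to 27.6 kcal/mol at B3LYP-D3(BJ)/def2-SVP, 25.4 kcal/mol at B3LYP-D3(BJ)/def2-TZVP, 32.2 kcal/mol at ωB97X-D/6-311+G(d,p), 33.0 kcal/mol at ωB97X-D/def2-TZVP and 34.7 kcal/mol at ωB97M-V/def2-TZVP. The blind forecast of 28.0 kcal/mol for the barrier in enthalpy above the minimum at the reactant end of the path at ωB97M-V/def2-TZVP//B3LYP-D3(BJ)/def2-SVP in the gas phase was 6.7 kcal/mol too low. Over the step as a whole the calculation gives a reaction energy of -10.9 kcal/mol at ωB97M-V/def2-TZVP//B3LYP-D3(BJ)/def2-SVP in the gas phase, in enthalpy, between the minima at the two ends of the path. Surroundings are the next question. Going from the gas phase to a conductor-like polarizable continuum model of acetonitrile at B3LYP-D3(BJ)/def2-SVP, in electronic energy, lowers the barrier, counted from the reactant at its lowest located minimum, by 1.4 kcal/mol. Going from the gas phase to a conductor-like polarizable continuum model of toluene at B3LYP-D3(BJ)/def2-SVP, in electronic energy, moves the barrier, counted from the reactant at its lowest located minimum, by 0.7 kcal/mol: the two values count as about the same.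

How far have the bonds come at the saddle point? Bond orders are Wiberg bond orders in the IAO basis and charges are IAO charges, at B3LYP-D3(BJ)/def2-SVP. The two breaking bonds stand as C4-C5 with a bond order of 0.54 at the transition state and C9-O7 with a bond order of 0.30. Around the ring the saddle point has C4-C2 with a bond order of 1.24, C8-C9 with a bond order of 1.40 and C2-C8 with a bond order of 1.48. The departing fragment has O7-C5 with a bond order of 1.51. The bridge oxygen goes from a charge of -0.33 e on O7 at the reactant end of the path to a charge of -0.42 e on O7 at the transition state. Along the path C4-C5 lags behind C9-O7. The path runs in one stage. C4-C5 has made 40% of its change in bond order at the transition state, and C9-O7 has made 67% of its change in bond order. The bonds are thus less equally broken than the forecaster expected, with C9-O7 further along. The two breaking bonds have made 53% of their change in bond order on average. The blind forecast that the transition state would be central holds: the saddle point is central.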